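`C/[C:6](c1cccc(C(F)(F)F)c1)=[S+:8]\[O-:9].FC(F)(F)[C:7]#[CH:4]`

The reacting atoms form a ring of five atoms, C6, S8, O9, C7 and C4, in the step `C/[C:6](c1cccc(C(F)(F)F)c1)=[S+:8]\[O-:9].FC(F)(F)[C:7]#[CH:4]>>C[C@:6]1(c2cccc(C(F)(F)F)c2)[S:8][O:9][C:7](C(F)(F)F)=[CH:4]1`. The step drawn here, read from left to right, is a 1,3-dipolar cycloaddition of a sulfine (a thiocarbonyl oxide) to an alkyne.

The sulfine `C/[C:6](=[S+:8]\[O-:9])c1cccc(C(F)(F)F)c1` carries at C6 a methyl group and an aryl ring with a trifluoromethyl group in the meta position, and C6 is drawn with a double bond to S8. S8 bears a formal positive charge, and O9, bonded to S8, a formal negative charge. The alkyne `[CH:4]#[C:7]C(F)(F)F` is terminal: C4 carries the hydrogen, C7 carries a trifluoromethyl group, and a triple bond joins the two.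

Setting the two sides of the drawing against each other shows what has to change. Two bonds form, C6-C4 and O9-C7: C4 of the alkyne goes to the carbon of the sulfine, and C7 goes to its oxygen. C6-S8 drops to a single bond. C4-C7 is a triple bond in the alkyne and a double bond in the ring. S8-O9 is drawn as a single bond on both sides. The product `C[C@@:6]1(c2cccc(C(F)(F)F)c2)[CH:4]=[C:7](C(F)(F)F)[O:9][S:8]1` shows no formal charges. Its ring has five members and runs from C6 through S8, O9, C7 and C4 back to C6. The trifluoromethyl group on C7 now stands next to O9, the hydrogen on C4 stands next to C6, and C6 keeps its methyl group and its aryl ring.

The drawings leave several questions open. Where on the path does the transition state lie, and how high is it? In how many stages does the path run? Do C6-C4 and O9-C7 change together or one after the other?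

Two conventions apply to everything that comes next. The level is B3LYP-D3(BJ)/def2-SVP in the gas phase and the energies are given in electronic energy, unless something else is named; a barrier is counted from the complex of the two partners. The charges are IAO charges and the bond orders are of Wiberg's kind, in the IAO basis.

The atoms to watch are the two pairs that the new bonds will join, C6 with C4 and O9 with C7. 4% into the stretch of the path in which the bonds change, the electronic energy at B3LYP-D3(BJ)/def2-SVP in the gas phase stands at 8.7 kcal/mol above the complex of the two partners; C6-C4 is 2.62 Å long (bond order 0.06), O9-C7 is 2.45 Å long (0.07).

The next place of interest is the saddle point of the path. Where does it stand? The transition state lies at 39% of the stretch of the path in which the bonds change, and judged by how far the bond changes have come, the transition state is early.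

How high is this saddle point? For the climb to it the calculation gives a barrier of 16.4 kcal/mol in electronic energy above the complex of the two partners at B3LYP-D3(BJ)/def2-SVP in the gas phase. Beside it stands a barrier of 22.9 kcal/mol in electronic energy above the complex of the two partners at ωB97M-V/def2-TZVP//B3LYP-D3(BJ)/def2-SVP in the gas phase.

What of the profile as a whole? The path runs in one stage.

And the two new bonds, taken one at a time? C6-C4 is half changed at 51% of the stretch of the path in which the bonds change, and O9-C7 is half changed at 55% of that stretch.

The last point to look at lies further along the same stretch, with the same two distances and bond orders in view. 77% into the stretch of the path in which the bonds change, the electronic energy at B3LYP-D3(BJ)/def2-SVP in the gas phase stands at 11.9 kcal/mol below the complex of the two partners; C6-C4 is 1.86 Å long (bond order 0.82), O9-C7 is 1.64 Å long (0.84). The point at 77% of that stretch is not the path's end: its energy stands 43.5 kcal/mol above the minimum at the product end of the path. The step has a -55.4 kcal/mol reaction energy in electronic energy between the minima at the two ends of the path at B3LYP-D3(BJ)/def2-SVP in the gas phase. A basis as small as def2-SVP describes oxidised sulfur poorly. With the geometries unchanged, a better level, ωB97M-V/def2-TZVP, gives this step a reaction energy of -48.7 kcal/mol.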